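On the left of `C[Si](C)(C)c1ccc(-[c:5]2[n:1][n:8][n:7](C)[n:4]2)o1>>C[Si](C)(C)c1ccc([C:5]#[N+:4][N-:7]C)o1.[N:8]#[N:1]`, a methyl group sits on N7 and a furan ring sits on C5, and that furan carries a trimethylsilyl group on its other carbon next to the ring oxygen.

The step drawn here, read from left to right, is a loss of dinitrogen from a 2-substituted tetrazole to a nitrile imine.

The left side is one molecule, `C[n:7]1[n:8][n:1][c:5](-c2ccc([Si](C)(C)C)o2)[n:4]1`, and its tetrazole is a five-membered ring of one carbon and four nitrogen atoms. The right side is two molecules: the nitrile imine `C[N-:7][N+:4]#[C:5]c1ccc([Si](C)(C)C)o1` and dinitrogen, `[N:8]#[N:1]`. Two ring bonds break, C5-N1 and N7-N8. N1 and N8 carry no substituent on the left side, and they end as the two atoms of dinitrogen, where N8-N1 rises to a triple bond. The step makes no bond between atoms that were unbonded on the left side. Where the ring stood, an open chain of C5, N4 and N7 remains in the nitrile imine, and C5-N4 rises to a triple bond. The drawing puts a formal plus charge on N4, which has no substituent, and a formal minus charge on N7. These two charges cancel, so the nitrile imine is neutral overall, as dinitrogen is. On the right side the methyl group stands on the atom with the minus charge, and the furan ring stands on the carbon of the triple bond.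

Throughout this class one molecule becomes two; the geometries, the harmonic frequencies and the energies all come from one level, B3LYP-D3(BJ)/def2-SVP in the gas phase; a reaction energy here is the product side's energy less the reactant side's, taken between the separate, relaxed molecules of the two sides; each species counts as an ideal gas at 1 atm, 298.15 K. This step's reaction energy: 24.3 kcal/mol in electronic energy, 7.8 kcal/mol in free energy; the correction is -16.5 kcal/mol. One molecule ends as two, so vibration has turned into free motion: the entropy term alone comes to -13.0 kcal/mol; zero-point energy and thermal enthalpy make up the other -3.5 kcal/mol of the correction. Over all 8,144 computed steps in which one molecule becomes two, whatever their class, none larger than 24 non-hydrogen atoms, the median of the corrections is -15.1 kcal/mol and four in five fall between -17.1 kcal/mol and -13.3 kcal/mol; for a step whose class is not counted, that gives: electronic reaction energy less 15.1 kcal/mol, margin 2.0 kcal/mol. That margin comes from the steps counted, most of which lose a small molecule, and does not hold for every class: many steps that split a molecule take off about 18 kcal/mol. Set apart as this class, 274 counted steps show a median correction of -16.5 kcal/mol, with -17.2 kcal/mol to -15.7 kcal/mol for four in five; this step lies inside that range. The class's rule gives a further step's reaction energy in free energy as its electronic reaction energy less 16.5 kcal/mol, give or take 0.8 kcal/mol, that range's farthest reach from its median; the margins told here describe the correction's spread, not the reaction energy's accuracy. Worked on this step, the rule by the count of molecules gives 9.2 kcal/mol; computed: 7.8 kcal/mol; 1.4 kcal/mol apart, inside the count's margin of 2.0 kcal/mol. With the class's median, 24.3 kcal/mol less 16.5 kcal/mol, the estimate for this step, 7.8 kcal/mol, meets the computed value to the tenth; here the class's rule comes nearer.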